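How high is the barrier for the ring closure of `C[C:7]#[N+:3][S-:6]` with `[CH:8]#[C:5]OC` to `COc1cc(C)ns1`, and on what does that number depend?

In `C[C:7]#[N+:3][S-:6]` a methyl group sits on C7, N3 stands between C7 and S6, and the formal charges lie on N3 (plus) and S6 (minus). In `[CH:8]#[C:5]OC` a methoxy group sits on C5, while C8 is the terminal carbon and carries one hydrogen. The drawn product is a ring of five atoms with a methoxy group and a methyl group as its two substituents. Two bonds form: C7-C8 joins the methyl-bearing carbon to the terminal carbon, and S6-C5 joins the sulfur to the methoxy-bearing carbon.

From these structures the forecaster reasoned that the sulfur-bearing partner was reactive and high in energy. The forecaster expected its soft sulfur end to keep the barrier down. The methoxy group should raise the highest occupied orbital of the alkyne, and that should lower the barrier further. Two pi bonds should become two sigma bonds, and the forecaster expected the stable ring to add to the energy released. The forecaster reasoned that the unstable starting molecule should add to that release again. The step should therefore give off more energy than the usual addition of this kind to an alkyne.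

To put an energy on the saddle point, a convention is needed: energies are given in electronic energy at ωB97M-V/def2-TZVP//B3LYP-D3(BJ)/def2-SVP in the gas phase, unless something else is named, and a barrier is counted from the separated molecules. The calculation gives this step an 11.2 kcal/mol barrier in electronic energy above the separated molecules at ωB97M-V/def2-TZVP//B3LYP-D3(BJ)/def2-SVP in the gas phase. The blind forecast of 12.0 kcal/mol for the barrier in electronic energy above the separated molecules at ωB97M-V/def2-TZVP//B3LYP-D3(BJ)/def2-SVP in the gas phase lies 0.8 kcal/mol over the calculated value and counts as a hit. The whole reaction has a reaction energy in electronic energy between the separate, relaxed molecules of the two sides at ωB97M-V/def2-TZVP//B3LYP-D3(BJ)/def2-SVP in the gas phase that comes to -92.1 kcal/mol. On the energy of the complete step, the blind forecast of -70.0 kcal/mol for the reaction energy in electronic energy between the separate, relaxed molecules of the two sides at ωB97M-V/def2-TZVP//B3LYP-D3(BJ)/def2-SVP in the gas phase lies 22.1 kcal/mol over the calculated value.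

The choice of zero comes next. The same saddle point also has a 17.8 kcal/mol barrier in electronic energy above the complex of the two partners at ωB97M-V/def2-TZVP//B3LYP-D3(BJ)/def2-SVP in the gas phase. Counted from the complex of the two partners the barrier in electronic energy at B3LYP-D3(BJ)/def2-SVP in the gas phase is 7.9 kcal/mol higher than counted from the separated molecules. The depth of the complex is no sharp number here: in a double-zeta basis close partners borrow each other's basis functions, and that lowers both the complex and the transition state by a few kcal/mol against the separated molecules.

The next question is the level of theory: the geometries stay as they are, and only the energy evaluation changes. With the saddle point and the minima on both sides kept as optimised at B3LYP-D3(BJ)/def2-SVP, the barrier in electronic energy above the separated molecules in the gas phase comes to 7.9 kcal/mol at B3LYP-D3(BJ)/def2-SVP, 13.2 kcal/mol at ωB97X-D/6-311+G(d,p), 11.4 kcal/mol at ωB97X-D/def2-SVP and 11.2 kcal/mol at ωB97M-V/def2-TZVP. Against the geometry's own level, going from B3LYP-D3(BJ)/def2-SVP to ωB97X-D/def2-SVP//B3LYP-D3(BJ)/def2-SVP, in electronic energy in the gas phase, raises the barrier, counted from the separated molecules, by 3.6 kcal/mol. Likewise, going from B3LYP-D3(BJ)/def2-SVP to ωB97X-D/6-311+G(d,p)//B3LYP-D3(BJ)/def2-SVP, in electronic energy in the gas phase, raises the barrier, counted from the separated molecules, by 5.3 kcal/mol.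

Last comes the surrounding medium, treated as a continuum on the same saddle point. For the first solvent, going from the gas phase to a conductor-like polarizable continuum model of acetonitrile at B3LYP-D3(BJ)/def2-SVP, in electronic energy, raises the barrier, counted from the separated molecules, by 2.6 kcal/mol, and going from the gas phase to the SMD (solvation model based on density) continuum model of acetonitrile at B3LYP-D3(BJ)/def2-SVP, in electronic energy, raises the barrier, counted from the separated molecules, by 2.5 kcal/mol. For the second solvent, going from the gas phase to a conductor-like polarizable continuum model of toluene at B3LYP-D3(BJ)/def2-SVP, in electronic energy, raises the barrier, counted from the separated molecules, by 1.4 kcal/mol, and going from the gas phase to the SMD (solvation model based on density) continuum model of toluene at B3LYP-D3(BJ)/def2-SVP, in electronic energy, raises the barrier, counted from the separated molecules, by 1.8 kcal/mol.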